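`CC(C)S(=O)(=O)[N:4]=[S@@:1](C)[CH2:8][C:3](C)=[CH2:5]`

Student: What does this sulfur compound do in the step drawn here, and how high is the barrier?

Tutor: Let us start with what the drawing tells us. Sulfur S1 carries a methyl group and the methylene carbon C8, and it has a double bond to N4. N4 in turn bears a sulfonyl group, and that sulfonyl group carries an isopropyl group. C8 is joined to C3, which has a methyl group of its own and a double bond to the terminal methylene carbon C5. The step as drawn is `CC(C)S(=O)(=O)[N:4]=[S@@:1](C)[CH2:8][C:3](C)=[CH2:5]>>CC(C)S(=O)(=O)[N:4]([CH2:5][C:3](C)=[CH2:8])[S:1]C`. As drawn, from left to right, this step is a [2,3] rearrangement of an allyl sulfilimine to an N-allyl sulfenamide.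

Now compare the two sides. On the right, N4 holds C5, S1 and the sulfonyl group, and S1 keeps its methyl group. So C5-N4 forms and C8-S1 breaks. C5-C3 and S1-N4 each drop to a single bond, and C3-C8 rises to a double bond.

Before any numbers, here is what one would expect from the structures. The forecaster reasoned that the bond to sulfur would be long and weak. The forecaster reasoned that N4 would be a good nucleophile toward C5. The forecaster judged its barrier from those two points. The forecaster reasoned that a strongly downhill step should have an early transition state. The forecaster expected C8-S1 to stretch ahead of C5-N4 formation because the sulfur should be poised to release the allyl fragment. The forecaster expected no intermediate and no second event after the saddle, so that the path should run in one stage.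

Now the calculation. Energies are given in electronic energy at B3LYP-D3(BJ)/def2-SVP in the gas phase and a barrier is counted from the minimum at the reactant end of the path, unless something else is named. The bond orders are of Wiberg's kind, in the IAO basis.

Keep your eyes on the pairs N4 and C5, S1 and C8. 26% of the way along the stretch of the path in which the bonds change, the electronic energy at B3LYP-D3(BJ)/def2-SVP in the gas phase lies 7.6 kcal/mol above the minimum at the reactant end of the path; C5-N4 measures 2.52 Å (bond order 0.16), C8-S1 measures 2.26 Å (0.53).

Where does the transition state lie? The transition state lies at 38% of the stretch of the path in which the bonds change. The blind forecast that the transition state would be early holds: judged by how far the bond changes have come at the transition state, 35% on average (under 40% early, over 60% late), the transition state is early; the per cent of the stretch says where it lies on the way, which is another measure.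

And how high is it? The calculation gives an 18.9 kcal/mol barrier above the minimum at the reactant end of the path, in electronic energy at ωB97M-V/def2-TZVP//B3LYP-D3(BJ)/def2-SVP in the gas phase. The path's own profile has an 8.4 kcal/mol barrier above the minimum at the reactant end of the path, in electronic energy at B3LYP-D3(BJ)/def2-SVP in the gas phase. The blind forecast of 22.0 kcal/mol for the barrier in electronic energy above the minimum at the reactant end of the path at B3LYP-D3(BJ)/def2-SVP in the gas phase was 13.6 kcal/mol too high.

Do C8-S1 and C5-N4 change together, or one after the other? C8-S1 has made half of its change by 40% of the stretch of the path in which the bonds change, and C5-N4 has made half of its change by 63% of that stretch. The blind forecast that C8-S1 would change before C5-N4 along the path holds: along the path C5-N4 lags behind C8-S1.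

Look once more at C5-N4 and C8-S1. 49% of the way along the stretch of the path in which the bonds change, the electronic energy at B3LYP-D3(BJ)/def2-SVP in the gas phase lies 7.6 kcal/mol above the minimum at the reactant end of the path; C5-N4 measures 2.27 Å (bond order 0.33), C8-S1 measures 2.50 Å (0.32). At 49% of that stretch the path is not yet at its end: the energy there lies 38.1 kcal/mol above the minimum at the product end of the path. The step has a -30.5 kcal/mol reaction energy between the minima at the two ends of the path, in electronic energy at B3LYP-D3(BJ)/def2-SVP in the gas phase.

And how many stages does the path have? The blind forecast that the path would run in one stage holds: the path runs in one stage. A basis as small as def2-SVP describes oxidised sulfur poorly. On the same geometries the more reliable ωB97M-V/def2-TZVP gives this step a reaction energy of -22.1 kcal/mol.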